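Which groups sit on the reacting atoms of `CC(=O)[N-:3][N+:7](C)=[CH2:5].c1coc([C:2]#[CH:4])n1>>CC(=O)[N:3]1[N:7](C)[CH2:5][CH:4]=[C:2]1c1ncco1`? In the azomethine imine `[CH2:5]=[N+:7](C)[N-:3]C(C)=O`, N3 bears an acetyl group and a formal negative charge. It is bonded to N7, which bears a methyl group and a formal positive charge and is double-bonded to the methylene carbon C5. In the alkyne `[CH:4]#[C:2]c1ncco1`, the terminal carbon C4 bears one hydrogen, and C2 is bonded to the ring carbon between the oxygen and the nitrogen of a five-membered oxazole ring.

The step drawn here, read from left to right, is a 1,3-dipolar cycloaddition of an azomethine imine to an alkyne.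

Which bonds change? C5-C4 forms between the methylene carbon and the alkyne carbon that bears hydrogen. N3-C2 forms between the nitrogen with the acetyl group and the alkyne carbon that bears the oxazole ring. C5-N7 drops to a single bond. C4-C2, triple in the alkyne, is a double bond in the product.

What is new in the product `CC(=O)[N:3]1[C:2](c2ncco2)=[CH:4][CH2:5][N:7]1C`? It holds a new five-membered ring of N3, N7, C5, C4 and C2, and it has no formal charges. C2 now bears N3 and the oxazole ring.

Geometries from B3LYP-D3(BJ)/def2-SVP; on them electronic energies in the gas phase, barriers from the separated molecules.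

From B3LYP-D3(BJ)/def2-SVP to ωB97M-V/def2-TZVP this step's barrier goes from 4.4 kcal/mol to 10.4 kcal/mol: by +6.0 kcal/mol. Over 392 steps of the class, computed alike, that change has a median of +5.2 kcal/mol; its middle eight tenths run from +4.0 kcal/mol to +6.7 kcal/mol: this step lies inside that span. For a next step computed alike, put the ωB97M-V/def2-TZVP barrier at the B3LYP-D3(BJ)/def2-SVP barrier plus the class's median, allowance 1.5 kcal/mol: eight of ten or more of the counted steps lay inside. Taken as it is, this step's barrier at B3LYP-D3(BJ)/def2-SVP misses the one at ωB97M-V/def2-TZVP by 6.0 kcal/mol; with the median added the sum reads 9.6 kcal/mol and misses by 0.8 kcal/mol: within the allowance. This step is one of the 392 steps counted.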